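How high is the barrier for this amide? I begin with the drawing. `Cn1c(-c2ccccc2)c(-c2ccccc2)[n:2]c1[C:3](=[O:1])[NH:6][c:7]1c([N+](=O)[O-])ccc[cH:4]1` I find the moving part at once: C3-N6. What happens here is a turn around the carbon-nitrogen bond in an N-aryl amide. I read the neighbours. C3 carries O1 and an imidazole ring, and N2 sits in that ring, beside the carbon that holds C3. N6 carries H6 and a benzene ring through C7. A nitro group sits on the ring carbon beside C7, and C4 lies on the other side of C7. Phenyl rings and a methyl group hang on the imidazole. I note where my figures come from. Behind the energies and coordinates stands OrbMol v2, which is a neural network potential. First, though, I set down the forecast made from the drawing alone.

The forecaster read the form before the turn as the ordinary amide arrangement, with C7 beside O1 and H6 pointing toward the imidazole, where H6 could reach N2 on its flank and a nitro oxygen on the other. That flat chelated system, with the hydrogen on C4 touching O1, looked unusually well stabilised. Turning about C3-N6 had to break the amide conjugation and, the forecaster mistakenly thought, pull H6 away from both acceptors, so the forecaster counted both losses in the barrier; but the nitroaryl ring turns with H6, and the contact with the nitro oxygen need not break. The nitroaryl ring drew on the nitrogen electrons and weakened their donation to the carbonyl, which pushed the barrier down, while the electron-poor imidazolyl carbonyl accepted a little better and pushed it up, and the chelation added to the figure for an ordinary anilide. After the turn, the forecaster placed H6 beside O1 and the nitroaryl ring against the imidazole, so that a ring had to twist and the hydrogen bond to N2 was lost, with added dipole and steric cost. At the saddle point the nitrogen was taken to be pyramidal and no longer donating, so C3-N6 was pictured as stretched.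

Now the calculation. Barriers count from the starting minimum, as gas-phase electronic energy, if nothing else is said. The climb costs a 14.8 kcal/mol barrier in electronic energy. The barrier belongs to a single initial conformer. On the barrier in electronic energy the forecaster offered 17.0 kcal/mol, which is 2.2 kcal/mol too high. I also write down 15.1 kcal/mol as the free energy of activation at 298 K (low modes after Grimme). The ledger adds a barrier of 7.0 kcal/mol in electronic energy for the way back. Then I look at the far end of the path. Counted from the start, the final form is 7.8 kcal/mol higher in electronic energy. In free energy at 298 K, the end minus the start is 7.4 kcal/mol. On end minus start in electronic energy the forecaster said 8.0 kcal/mol, which is 0.2 kcal/mol too high. I keep the pedigree of these figures in view. The potential approximates ωB97M-V in def2-TZVPD.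

I turn to the geometry. The side of O1 is held by C7 before the turn and by H6 after the turn. At the transition state the torsion O1-C3-N6-H6 comes to 109°; it is about 180° before the turn and about 20° after the turn. The torsion angle O1-C3-N6-C7 reads -120° in the transition state, against about 0° before the turn and about -170° after the turn. At the transition state C7 and H6 straddle the carbonyl plane and lean away from O1. I watch the hinge itself. C3-N6 passes from 1.37 Å through 1.44 Å at the transition state to 1.37 Å. For the axis at the transition state the guess, 1.44 Å, equals what was computed. At the saddle point the sum of the three bond angles at N6 comes to about 340°; it is 360° before the turn and 360° after the turn. C3-O1 stands at 1.20 Å at the saddle point, against 1.22 Å before the turn and 1.22 Å after the turn. I follow H6 across the path. The distance H6···N2 goes from 2.2 Å through 2.9 Å at the saddle to 3.8 Å. N6-C7 turns as well on the way. Before the turn the twist about N6-C7 (zero when flat) is about 5°, at the transition state about 50°, after the turn about 45°. I close with the other route. Just one of the two ways over the top was computed.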